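The drawn structures set the question: `C=CCN1C(=O)[C@@](CC(=O)c2ccco2)([OH:9])c2cc(Cl)ccc21.CN(C)c1cc[n+:6]([C:5](C)=O)cc1.CC(C)C(=O)[O-:4]>>C=CCN1C(=O)[C@@](CC(=O)c2ccco2)([O:9][C:5](C)=O)c2cc(Cl)ccc21.CC(C)C(=O)[OH:4].CN(C)c1cc[n:6]cc1`. In kind, the step is an acyl transfer from an acyl pyridinium ion to an alcohol, with a carboxylate taking the proton. The substrate carries its hydroxyl group, O9-H9, on a carbon of a five-membered lactam ring fused to a chlorinated benzene ring. That same carbon bears a side chain of one methylene group and a ketone attached to a furan ring, and the lactam nitrogen bears an allyl group. In the acetyl dimethylaminopyridinium, the acetyl carbon C5 is bonded to the ring nitrogen N6, which bears the formal positive charge. The isobutyrate bears its formal negative charge on O4. Between the two drawn sides, O9-C5 forms and H9-O4 forms, while C5-N6 breaks and O9-H9 breaks. The products are the acetylated substrate, the carboxylic acid and the neutral pyridine.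

The forecaster was shown the structures, the changing bonds, the method and the questions, but no number. The forecaster expected a tight, strongly stabilised ion pair in the gas phase. The forecaster pictured a single concerted event at the saddle point. The forecaster judged that a very good electrophile and a good leaving group should keep the barrier down. A tertiary O9 flanked by the ring and the side chain should approach C5 with difficulty. The charge neutralisation inside the ion pair would also have to be reorganised. The forecaster reasoned that the lactam carbonyl would make the hydroxyl more acidic but less nucleophilic. That should favour substantial proton removal before or during the attack. The forecaster judged these factors to balance in a single estimate of the barrier.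

For the proton, the forecaster reasoned that a bare alkoxide would never be reached. The forecaster expected O9 to take on oxonium character once it began bonding to C5. Such an oxygen should be strongly acidic. The proton should then be in flight and past the midpoint toward the carboxylate. The forecaster guessed one length for H9-O4 and one for O9-H9 from this picture.

Both energies and geometries were taken from a neural network potential, OrbMol v2. The potential approximates ωB97M-V/def2-TZVPD. Every electronic energy carries a correction from a small network trained on similar steps at the potential's target DFT level. Numbers mean gas-phase electronic energy, counted from the starting minimum; in that minimum the molecules form a single complex. For this step the calculation shows a 9.4 kcal/mol barrier. The blind forecast of 14.0 kcal/mol for the barrier ended up 4.6 kcal/mol too high. Beside this barrier stands an energy change of -10.6 kcal/mol between the two end minima, where the products remain together as one complex. The start is one located arrangement of the partners, in one conformer, which need not be the lowest.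

The optimised geometries come next. Wiberg bond orders are those of GFN2-xTB. Around the acetyl carbon, the transition state has an O9-C5 separation of 2.03 Å at the transition state and a bond order of 0.29 for O9-C5. The product has O9-C5 of length 1.37 Å at the path's product end. For the bond to the pyridine nitrogen, the reactant has C5-N6 at 1.46 Å at the reactant end and the transition state has a C5-N6 length of 1.52 Å at the saddle. The same saddle point carries a bond order of 0.84 for C5-N6.

The proton remains. Turning to the receiving oxygen, the product has H9-O4 measuring 0.98 Å in the path's last minimum. The transition state has a bond order of 0.56 for H9-O4 at the saddle and H9-O4 at 1.10 Å in the transition structure. The guess of 1.13 Å for H9-O4 came out 0.03 Å too long. On the side of the alcohol oxygen, the reactant has O9-H9 of length 1.02 Å at the reactant end. The transition state has a bond order of 0.27 for O9-H9 in the transition structure and O9-H9 at 1.33 Å in the transition state. The forecast of 1.30 Å for O9-H9 ended up 0.03 Å too short. Zero-point energy is left out of the electronic energies, and a hydrogen moves in this step. The path ends with the pyridine off the carbon, and a shallow adduct in between cannot be ruled out at the reference level.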